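`CO[B:2](OC)[C@@H:4]1[CH:3]=[CH:8][C:9](C2CC2)=[CH:1]1`

What happens to the boryl group on this cyclopentadiene ring, how high is its barrier, and how much does that barrier depend on the calculation?

Begin with what the drawing shows at the reacting atoms: B2 carries two methoxy groups and sits on C4, a ring carbon that also bears one hydrogen, and a cyclopropyl group sits on C9, in `CO[B:2](OC)[C@@H:4]1[CH:3]=[CH:8][C:9](C2CC2)=[CH:1]1>>CO[B:2](OC)[C@H:3]1[CH:4]=[CH:1][C:9](C2CC2)=[CH:8]1`. As drawn, from left to right, this step is a [1,5]-sigmatropic shift of a boryl group around a cyclopentadiene ring. The two sides of this step are mirror images of one molecule, which a drawing without stereo marks does not show: the step is degenerate.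

The reactant is a five-membered carbon ring with C4 as its saturated member. C4 is bonded to C3 and C1, and each of these two carbons carries one hydrogen. C3 is the neighbour that takes the boron, and it starts as one end of the double bond to C8. The other ring double bond joins C9 and C1. In the step, B2-C3 forms and B2-C4 breaks. C3-C8 drops to a single bond and C9-C1 drops to a single bond, while C4-C1 rises to a double bond and C8-C9 rises to a double bond. In the product, C3 is the saturated ring carbon, bearing the boryl group and its hydrogen, and C4 bears one hydrogen alone.

On geometries from B3LYP-D3(BJ)/def2-SVP throughout: electronic energies in the gas phase, with barriers from the reactant at its lowest located minimum. 13.8 kcal/mol at M06-2X/def2-TZVP, 15.0 kcal/mol at ωB97M-V/def2-TZVP: this step's barrier moves by +1.2 kcal/mol between the two. Among the 61 steps of its class computed alike the median move is +0.7 kcal/mol; between 0.0 kcal/mol and +1.3 kcal/mol lie eight of ten: this step lies inside that span. The barrier at ωB97M-V/def2-TZVP of a next step computed alike is estimated by its barrier at M06-2X/def2-TZVP with the class's median added, give or take 0.7 kcal/mol: in the class itself that held for eight of ten or more of the steps. Taken as it is, this step's barrier at M06-2X/def2-TZVP misses the one at ωB97M-V/def2-TZVP by 1.2 kcal/mol; with the median added it reads 14.5 kcal/mol and misses by 0.5 kcal/mol: within the allowance. This step belongs to the 61 steps counted.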